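Let us put on the board what the forecaster could see, and what stayed hidden. It had the two drawn structures, `C=[N:6][C:1](=C)[N:9]=[C:8](N)N` going to `C=[N:6][C:8](N)(N)[N:9]=[C:1]=C`, the bonds that change, the level and the medium. It had no energy, no length and no bond order from the calculation.

What the drawings say is free to all of us. N6, the nitrogen of the methylene imine group, sits on C1 in the reactant and on C8 in the product. C8-N6 forms and C1-N6 breaks. N9 bridges C1 and C8 throughout. C8 carries two amino groups on both sides of the arrow. The reacting atoms C1, N6, C8 and N9 form a ring of four atoms at the transition state.

Now the reasoning from the structures alone. The forecaster reasoned that the lone pair on N6 and the two amino groups on C8 should help the shift along. It thought that the cumulated unit growing at C1 should be worth less than the conjugated imine it replaces, so the product was expected to lie above the reactant. The forecaster inferred that the transition state should therefore look like the product. For the geometry it expected the new bond to N6 to be close to a normal single bond, and it expected the old bond to N6 to be stretched a good deal. For the barrier, the forecaster argued that a four-membered arrangement should overlap poorly and that the cost of the product should come on top of that.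

We turn to the optimised saddle point and start with the bond that is being made. The calculation places C8-N6 at 1.62 Å at the transition state, and for reference the finished bond has C8-N6 at 1.48 Å at the product end of the path. On this distance, the blind forecast of 1.65 Å for C8-N6 at the transition state is 0.03 Å longer than the calculated value and counts as a hit.

The bond to C1 comes next on the board. It starts with C1-N6 at 1.43 Å at the reactant end of the path, and the saddle point has C1-N6 at 1.80 Å at the transition state. The forecast of 2.05 Å for C1-N6 is 0.25 Å longer than the calculated value.

How far along is each of the two? A word on terms: by bond order is meant the Wiberg bond order in the IAO basis, by charge the IAO charge, at B3LYP-D3(BJ)/def2-SVP. In these terms C8-N6 has made 78% of its change in bond order at the transition state, while C1-N6 has made 50% of its change in bond order. Over both, on average the two forming and breaking bonds stand at 64% of their change in bond order. As to where the saddle point sits on the path, the blind forecast that the transition state would be late holds: the transition state is late.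

That leaves the height of the saddle point. The convention is this: what follows is electronic energy at M06-2X/def2-TZVP on geometries from B3LYP-D3(BJ)/def2-SVP in the gas phase wherever nothing else is named, with each barrier counted from the minimum at the reactant end of the path. We look across the functionals on one set of geometries: with the saddle point and the minima on both sides kept as optimised at B3LYP-D3(BJ)/def2-SVP, the barrier in electronic energy above the minimum at the reactant end of the path in the gas phase comes to 70.0 kcal/mol at B3LYP-D3(BJ)/def2-SVP, 67.1 kcal/mol at ωB97M-V/def2-TZVP and 69.1 kcal/mol at M06-2X/def2-TZVP. The other end of the path lies at a 26.2 kcal/mol reaction energy in electronic energy between the minima at the two ends of the path at M06-2X/def2-TZVP//B3LYP-D3(BJ)/def2-SVP in the gas phase. For the climb itself we write down a 69.1 kcal/mol barrier in electronic energy above the minimum at the reactant end of the path at M06-2X/def2-TZVP//B3LYP-D3(BJ)/def2-SVP in the gas phase. Against that number, the blind forecast of 38.0 kcal/mol for the barrier in electronic energy above the minimum at the reactant end of the path at M06-2X/def2-TZVP//B3LYP-D3(BJ)/def2-SVP in the gas phase lies 31.1 kcal/mol under the calculated value.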